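Exam question: follow the step `C/[N:6]=[CH:3]/[N-:2][N+:7]#[C:9]c1ccc(C#N)cc1>>C[n:6]1[cH:3][n:2][n:7][c:9]1-c1ccc(C#N)cc1` along its path from the reactant end to the product end, and state where the transition state lies and how high the barrier is.

Answer: on the left, N6 carries a methyl group and is drawn with a double bond to C3, which carries one hydrogen. C3 is joined by a single bond to N2, which bears the formal negative charge. N2 is joined to N7, which bears the formal positive charge, and N7 is tied by a triple bond to C9. C9 carries a benzene ring with a cyano group para to it. The open chain therefore has N6 at one end and C9 at the other, with C3, N2 and N7 between them. The methyl group stays on N6, the hydrogen on C3 and the benzene ring on C9 on both sides of the arrow, and N2 and N7 carry no substituent on either side.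

The product as drawn contains a five-membered ring and no formal charges. The one bond drawn as new is C9-N6. C9-N7 is drawn triple on the left, C3-N6 double and N2-C3 single, and on the right each of these is a ring bond. The step drawn here, read from left to right, is a ring closure of an N-imidoyl nitrile imine to a 4H-1,2,4-triazole.

The drawing leaves open where the transition state lies, how far the bond change has come there and how the energy runs along the way. By bond order is meant the Wiberg bond order in the IAO basis, by charge the IAO charge. Unless the sentence names something else, read every energy as electronic energy at B3LYP-D3(BJ)/def2-SVP in the gas phase and every barrier as measured from the minimum at the reactant end of the path. The path runs in one stage.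

Where does the transition state lie? The transition state comes at 18% of the stretch of the path in which the bonds change.

How far has the bond change come there? Judged by how far the bond change has come at the transition state, 12% (under 40% early, over 60% late), the transition state is early; the per cent of the stretch says where it lies on the way, which is another measure.

How high is the barrier? The climb comes out as a 5.9 kcal/mol barrier above the minimum at the reactant end of the path, in electronic energy at B3LYP-D3(BJ)/def2-SVP in the gas phase. The second level of the calculation gives a 4.7 kcal/mol barrier above the minimum at the reactant end of the path, in electronic energy at ωB97M-V/def2-TZVP//B3LYP-D3(BJ)/def2-SVP in the gas phase.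

The atoms to look at on the way are C9 and N6. 49% of the way along the stretch of the path in which the bonds change, the electronic energy at B3LYP-D3(BJ)/def2-SVP in the gas phase lies 0.9 kcal/mol above the minimum at the reactant end of the path; C9-N6 measures 2.09 Å (bond order 0.51).

At what point of the stretch is C9-N6 half changed? C9-N6 is half changed at 56% of the stretch of the path in which the bonds change.

Then the same pair, C9 and N6, comes up once again. 97% of the way along the stretch of the path in which the bonds change, the electronic energy at B3LYP-D3(BJ)/def2-SVP in the gas phase lies 35.8 kcal/mol below the minimum at the reactant end of the path; C9-N6 measures 1.48 Å (bond order 1.12).

The path goes on beyond the point at 97% of that stretch: the energy there is still 16.6 kcal/mol above the minimum at the product end of the path. The step has a -52.4 kcal/mol reaction energy between the minima at the two ends of the path, in electronic energy at B3LYP-D3(BJ)/def2-SVP in the gas phase. This step's reaction energy is better taken from ωB97M-V/def2-TZVP, which on the same geometries gives -61.4 kcal/mol.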